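In `C[n:2]1[n:1][n:8][c:3](-c2ccc(Oc3ccccc3)o2)[n:6]1>>C[N-:2][N+:6]#[C:3]c1ccc(Oc2ccccc2)o1.[N:1]#[N:8]`, a methyl group sits on N2 and a furan ring on C3. The step drawn here, read from left to right, is a loss of dinitrogen from a 2-substituted tetrazole to a nitrile imine. The reactant `C[n:2]1[n:1][n:8][c:3](-c2ccc(Oc3ccccc3)o2)[n:6]1` contains a five-membered ring of four nitrogen atoms and one carbon atom, joined in the sequence N2, N1, N8, C3, N6 and back to N2. N1, N8 and N6 carry no substituent. The furan ring is attached to C3 through a carbon atom next to the furan oxygen, and the other carbon atom next to that oxygen bears a phenoxy group, whose oxygen links the furan ring to a phenyl ring. Two bonds of the five-membered ring break: N2-N1 and C3-N8. The ring opens at these two places, and the adjacent atoms N1 and N8 depart as one unit, the dinitrogen molecule `N#N`, drawn with a triple bond between them. The other product, `C[N-:2][N+:6]#[C:3]c1ccc(Oc2ccccc2)o1`, contains an open chain of three atoms, with N6 between N2 and C3. In this chain, N2 bears the methyl group and a formal negative charge, N6 bears a formal positive charge, and N6 and C3 are joined by a triple bond. The geometries are those optimised in the gas phase, and a solvent model enters by single-point energies on them; every barrier here is an electronic energy at B3LYP-D3(BJ)/def2-SVP; each barrier stands above the reactant at its lowest located minimum. For this step the calculation gives a barrier of 43.5 kcal/mol in the gas phase and of 46.9 kcal/mol in a conductor-like polarizable continuum model of acetonitrile: a change of +3.4 kcal/mol. In the class as counted, 274 steps, eight of ten shifts lie from +1.0 kcal/mol to +3.6 kcal/mol, around a median of +3.0 kcal/mol; this step, itself counted, lies within that span. For a further step that belongs to this class, add 3.0 kcal/mol to the value in the gas phase, and the result estimates that step's barrier in the conductor-like model of acetonitrile, the margin being 2.0 kcal/mol (so far does the span reach from its median); the margin tells how well the one medium's barrier can stand in for the other's, nothing on the continuum model's accuracy; the margin of this class is larger than half of its median shift (2.0 kcal/mol against 3.0 kcal/mol): in eight of ten counted steps the barrier shifts the same way, by +1.0 kcal/mol at one end and +3.6 kcal/mol at the other. For the step at hand, 43.5 kcal/mol plus 3.0 kcal/mol gives 46.5 kcal/mol, beside 46.9 kcal/mol computed in the conductor-like model of acetonitrile; the two lie 0.4 kcal/mol apart, inside the margin; the barrier in the gas phase, left as it is, lies 3.4 kcal/mol from the value computed in the conductor-like model of acetonitrile.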